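`Fc1ccc([N:4]=[N+:9]=[N-:7])cc1.C[C:8]#[CH:5]>>C[c:8]1[n:4](-c2ccc(F)cc2)[n:9][n:7][cH:5]1`

`Fc1ccc([N:4]=[N+:9]=[N-:7])cc1.C1CC1[C:8]#[CH:5]>>Fc1ccc(-[n:4]2[n:9][n:7][cH:5][c:8]2C2CC2)cc1`

The two reactions drawn here belong to one class: read from left to right, each is a 1,3-dipolar cycloaddition of an azide to an alkyne.

The single change between the two structures is the group on C8: a methyl group in the methyl member, and in the cyclopropyl member a cyclopropyl group, a three-membered carbon ring joined through one of its corners. That group sits directly on C8, and C8 is an atom that gains a new bond.

Both members start from the same azide: a benzene ring with fluorine on one side and, opposite it, a chain of three nitrogens. N4 is the nitrogen on the benzene ring, N9 is the middle one with a formal positive charge, and N7 is the end one with a formal negative charge. The partner is a terminal alkyne, propyne in the methyl member and ethynylcyclopropane in the cyclopropyl member. C5 is the alkyne carbon that carries hydrogen.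

In both reactions two new bonds form, N4-C8 and N7-C5, and no link between atoms breaks. C8-C5, a triple bond in the alkyne, ends up as a bond of the new ring, and the three nitrogens stay joined in a row. The products are triazoles, each with a ring of five atoms: N4, N9, N7, C5 and C8. The fluorophenyl ring sits on N4, the methyl or cyclopropyl group on the neighbouring ring atom C8, and hydrogen on C5.

Both media use one set of geometries, optimised in the gas phase; all barriers here are electronic energies from one level, B3LYP-D3(BJ)/def2-SVP; either member's barrier starts from the separated molecules; at 1.0 kcal/mol or less a gap counts as too close to call.

The methyl member comes to a barrier of 14.3 kcal/mol in the gas phase, the cyclopropyl member to one of 13.2 kcal/mol; the cyclopropyl member's is the lower by 1.1 kcal/mol.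

The methyl member's barrier stands at 15.4 kcal/mol and the cyclopropyl member's at 14.3 kcal/mol in a conductor-like polarizable continuum model of toluene; between the two lies a gap of 1.1 kcal/mol, the cyclopropyl member being the lower.

From the gas phase to the conductor-like model of toluene the methyl member's barrier moves by +1.1 kcal/mol and the cyclopropyl member's by +1.1 kcal/mol; the gap, the cyclopropyl member's barrier less the methyl member's, stays at -1.1 kcal/mol: unchanged to the tenth.

With 697 pairs of 504 reactions of this class counted, barriers move by 1.1 kcal/mol in the median, gaps by 0.2 kcal/mol, each taken without its sign; in eight of ten pairs the gap moves by 0.5 kcal/mol at most; taken over the 370 pairs whose gap is called in the gas phase: the same order in the conductor-like model of toluene in 329, the other order in none, too close to call in 41; this pair is one of those counted.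

With a further pair of the class in view, take the gap in the gas phase as the estimate of the gap in the conductor-like model of toluene, usually to within 0.5 kcal/mol; a barrier by itself moves by 1.1 kcal/mol in the median, at least twice as far as a gap (0.2 kcal/mol); how true the continuum model is lies outside these numbers.

With 0.0 kcal/mol, the move of this pair's gap lies within the allowance of 0.5 kcal/mol; and the order stands: the lower barrier is the cyclopropyl member's in the gas phase and in the conductor-like model of toluene.

How often such an estimate holds was counted on some computed cases of the class; for further cases it may hold less often.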